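What happens in this step, and how high is its barrier?

Start from the reaction as drawn, and look at what sits on each reacting atom: `[CH:5]#[N+:7][NH-:3].c1cc([C:2]#[CH:4])ccn1>>c1cc(-[c:2]2[nH:3][n:7][cH:5][cH:4]2)ccn1`. As drawn, from left to right, this step is a 1,3-dipolar cycloaddition of a nitrile imine to an alkyne. In the nitrile imine, C5 bears one hydrogen and is triple-bonded to N7, which carries the positive charge. N7 is singly bonded to N3, which bears one hydrogen and the negative charge. In the alkyne, C4 is the terminal carbon with its one hydrogen. C2 is joined to the pyridine ring, at the ring carbon opposite the ring nitrogen. Two bonds form, C5-C4 and N3-C2, and they close a neutral five-membered ring in which N3 and N7 are adjacent. The triple bonds C5-N7 and C4-C2 of the reactants now stand as bonds of that ring. In the product, C2 bears the pyridine ring, N3 bears a hydrogen, and C5 and C4 bear one hydrogen each.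

Counted from the separated molecules: electronic energies, gas phase, geometries from B3LYP-D3(BJ)/def2-SVP throughout. +2.2 kcal/mol: by so much this step's barrier moves from B3LYP-D3(BJ)/def2-SVP, 4.6 kcal/mol, to B3LYP-D3(BJ)/def2-TZVP, 6.8 kcal/mol. Over 112 steps of the class, computed alike, that change has a median of +2.5 kcal/mol; its middle eight tenths run from +2.0 kcal/mol to +3.6 kcal/mol: this step lies inside that span. The barrier at B3LYP-D3(BJ)/def2-SVP with the class's median added came within 1.1 kcal/mol of the barrier at B3LYP-D3(BJ)/def2-TZVP in eight of ten or more of these steps: allow for as much on a next step of the class. If nothing is added, this step's barrier at B3LYP-D3(BJ)/def2-SVP is 2.2 kcal/mol off the one at B3LYP-D3(BJ)/def2-TZVP; the class's median added gives a sum of 7.1 kcal/mol, 0.3 kcal/mol away: within the allowance. This step does not belong to the 112 steps counted.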